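`CC(=O)c1ccc([C:6]#[CH:1])cc1.C[S:8][OH:5]>>CC(=O)c1ccc(/[CH:6]=[CH:1]/[S@@:8](C)=[O:5])cc1`

`FC(F)(F)[C:6]#[CH:1].C[S:8][OH:5]>>C[S@@:8](/[CH:1]=[CH:6]/C(F)(F)F)=[O:5]`

Read from left to right, both reactions drawn here are of one class: each is a syn addition of a sulfenic acid to an alkyne over five centres, giving the vinyl sulfoxide.

One thing differs between the two structures: the group on C6, a 4-acetylphenyl ring in the 4-acetylphenyl member and a trifluoromethyl group in the trifluoromethyl member. The partner in both is methanesulfenic acid, with a methyl group and O5 on S8, and H5 on O5. Each alkyne is terminal: C1 carries a hydrogen, C6 carries the varied group, and C6-C1 is the triple bond. Two bonds form, C6-H5 and C1-S8, and one breaks, O5-H5. The varied group sits directly on C6, an atom that takes on a new bond, and one atom away from C1. In the 4-acetylphenyl member a ring carbon is attached to C6, and the acetyl group stands para to it on the six-membered ring, further off from the reacting atoms. In the trifluoromethyl member a carbon bearing three fluorines is attached to C6. Each product is a vinyl sulfoxide: C6 and C1 are drawn doubly bonded, S8 carries the methyl group, C1 and a double bond to O5, and the varied group and S8 stand trans across the alkene.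

Two barriers that lie 1.0 kcal/mol or less apart count as too close to call; both media are asked on one set of geometries, optimised in the gas phase; for either member a barrier is the height above the separated molecules; the kind of energy and the level stay the same throughout: electronic energy, at B3LYP-D3(BJ)/def2-SVP.

In the gas phase one finds a barrier of 9.2 kcal/mol for the 4-acetylphenyl member and of 3.3 kcal/mol for the trifluoromethyl member; between the two lies a gap of 5.9 kcal/mol, the trifluoromethyl member being the lower.

For the 4-acetylphenyl member the barrier in a conductor-like polarizable continuum model of toluene is 10.6 kcal/mol, for the trifluoromethyl member it is 4.2 kcal/mol; between the two lies a gap of 6.4 kcal/mol, the trifluoromethyl member being the lower.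

Going from the gas phase to the conductor-like model of toluene, the barrier of the 4-acetylphenyl member moves by +1.4 kcal/mol, that of the trifluoromethyl member by +0.9 kcal/mol; the trifluoromethyl member's barrier less the 4-acetylphenyl member's makes a gap of -5.9 kcal/mol before the change and of -6.4 kcal/mol after, a move of 0.5 kcal/mol.

With 212 pairs of 169 reactions of this class counted, a single barrier moves by a median of 1.7 kcal/mol, the gap of a pair by a median of 0.2 kcal/mol, signs left aside; eight of ten gaps keep within 0.4 kcal/mol; 99 of the pairs have a gap that is called in the gas phase: in the conductor-like model of toluene the order is kept in 94 of these, turned round in none and too close to call in 5; this pair is one of those counted.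

With a further pair of the class in view, the estimate of the gap in the conductor-like model of toluene is the gap in the gas phase, to within 0.4 kcal/mol in eight cases of ten; the barriers themselves move at least twice as far: 1.7 kcal/mol in the median against 0.2 kcal/mol; how true the continuum model is lies outside these numbers.

This pair's own move of the gap, 0.5 kcal/mol, lies beyond the 0.4 kcal/mol of eight in ten; the pair's order holds: the trifluoromethyl member has the lower barrier in the gas phase and in the conductor-like model of toluene.

How often such an estimate holds was counted on some computed cases of the class; for further cases it may hold less often.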